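`c1cncc([C:5]([CH:7]=[C:3]=[O:6])=[O:10])c1.C[C:1]#[CH:4]`

A pyridine ring sits on the carbonyl carbon C5 and a methyl group on the alkyne carbon C1 in the step `c1cncc([C:5]([CH:7]=[C:3]=[O:6])=[O:10])c1.C[C:1]#[CH:4]>>C[c:1]1[c:3](=[O:6])[cH:7][c:5](-c2cccnc2)[o:10][cH:4]1`. As drawn, from left to right, this step is a [4+2] cycloaddition of an alpha-oxoketene with an alkyne to a 4H-pyran-4-one. The ketene partner has C7 bearing one hydrogen, with C7 joined to the ketene carbon C3, which holds O6, and to the acyl carbon C5, which holds O10. The pyridine ring is attached to C5 through the ring carbon beta to its nitrogen. The alkyne partner is propyne, with its triple bond between C1 and C4; C4 is the terminal carbon and bears one hydrogen. The product is the pyranone whose ring of six atoms contains O10, C4, C1, C3, C7 and C5. Two bonds form: O10-C4 joins the acyl oxygen to the hydrogen-bearing alkyne carbon, and C3-C1 joins the ketene carbon to the methyl-bearing alkyne carbon. No connection between two atoms is lost. C7-C3 drops to a single bond, O10-C5 drops to a single bond, and C5-C7 rises to a double bond. C4-C1, a triple bond in propyne, is a double bond in the product. A reaction energy is the difference between the separate, relaxed molecules of the two sides; the comparison is of electronic energies in the gas phase; the geometries come from B3LYP-D3(BJ)/def2-SVP and stay the same at both levels. This step's reaction energy is -56.1 kcal/mol at B3LYP/def2-SVP and -62.2 kcal/mol at B3LYP-D3(BJ)/def2-SVP: the reaction energy shifts by -6.1 kcal/mol. Among the 277 steps counted for this class, the median shift is -6.0 kcal/mol, with eight of ten between -7.2 kcal/mol and -4.8 kcal/mol; this step, one of those counted, lies inside that span. As to a further step of the class, the reaction energy at B3LYP-D3(BJ)/def2-SVP is estimated as the one at B3LYP/def2-SVP less 6.0 kcal/mol, usually to within 1.2 kcal/mol, as far as that span reaches from the median; what the margin covers is the shift's spread among the counted steps, not the error of either level. This step by the rule: -56.1 kcal/mol less 6.0 kcal/mol comes to -62.1 kcal/mol; at B3LYP-D3(BJ)/def2-SVP the calculation gives -62.2 kcal/mol; the difference, 0.1 kcal/mol, is inside the margin.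

How often such an estimate holds was counted on some computed cases of the class; for further cases it may hold less often.

With the geometries unchanged, a better level, ωB97M-V/def2-TZVP, gives this step a reaction energy of -55.0 kcal/mol.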